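Two bonds have to be made in `COC(=O)[N:2]=[N+:4]=[N-:1].C1CC([CH:5]=[CH2:7])C1>>COC(=O)[N:2]1[N:4]=[N:1][C@H:5](C2CCC2)[CH2:7]1`: N2-C7 forms and N1-C5 forms. N2-N4 drops to a single bond, and C7-C5 drops to a single bond. Let us read the left side of the arrow slowly. N2 carries the ester group, N4 is the central azide nitrogen with its formal plus charge, and N1 is the terminal nitrogen with its formal minus charge. On the alkene, C5 bears the cyclobutane ring and C7 is the methylene end. The nitrogen holding the ester group goes to the methylene end, and N1 goes to the carbon bearing the ring. On the right side, N2, N4, N1, C5 and C7 make up a ring of five atoms, both formal charges are gone, and N4 and N1 are drawn doubly bonded, just as on the left.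

The step drawn here, read from left to right, is a 1,3-dipolar cycloaddition of an azide to an alkene.

Now the questions we want on the board. How high is the climb to the saddle point? From which starting point do we count it? How far does that number move when we keep the geometries and change the method, and how far when we put a continuum around the molecules? Where does the step end up?

What follows is electronic energy at ωB97M-V/def2-TZVP on geometries from B3LYP-D3(BJ)/def2-SVP in the gas phase wherever nothing else is named, with each barrier counted from the separated molecules. We start from the two molecules apart, and there the saddle point has a barrier of 20.5 kcal/mol in electronic energy above the separated molecules at ωB97M-V/def2-TZVP//B3LYP-D3(BJ)/def2-SVP in the gas phase. The same saddle point also has a barrier of 25.2 kcal/mol in electronic energy above the complex of the two partners at ωB97M-V/def2-TZVP//B3LYP-D3(BJ)/def2-SVP in the gas phase. How far apart do the two zeros lie at the level of the geometries? Counted from the complex of the two partners the barrier in electronic energy at B3LYP-D3(BJ)/def2-SVP in the gas phase is 6.9 kcal/mol higher than counted from the separated molecules. Keep basis-set superposition in mind: with a double-zeta basis, partners that sit close use each other's basis functions, so the complex and the saddle point both come out a few kcal/mol too low relative to the separated molecules. Both counts belong to one and the same saddle point.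

Now we leave the structures where they are and change the method. With the saddle point and the minima on both sides kept as optimised at B3LYP-D3(BJ)/def2-SVP, the barrier in electronic energy above the separated molecules in the gas phase comes to 13.2 kcal/mol at B3LYP-D3(BJ)/def2-SVP, 17.4 kcal/mol at B3LYP-D3(BJ)/def2-TZVP, 19.5 kcal/mol at M06-2X/6-311+G(d,p), 16.8 kcal/mol at PBE0-D3(BJ)/def2-TZVP and 20.5 kcal/mol at ωB97M-V/def2-TZVP. We take the shifts one by one, each against the level of the geometries. To begin, going from B3LYP-D3(BJ)/def2-SVP to B3LYP-D3(BJ)/def2-TZVP//B3LYP-D3(BJ)/def2-SVP, in electronic energy in the gas phase, raises the barrier, counted from the separated molecules, by 4.2 kcal/mol. Then, going from B3LYP-D3(BJ)/def2-SVP to M06-2X/6-311+G(d,p)//B3LYP-D3(BJ)/def2-SVP, in electronic energy in the gas phase, raises the barrier, counted from the separated molecules, by 6.3 kcal/mol. In the same way, going from B3LYP-D3(BJ)/def2-SVP to PBE0-D3(BJ)/def2-TZVP//B3LYP-D3(BJ)/def2-SVP, in electronic energy in the gas phase, raises the barrier, counted from the separated molecules, by 3.6 kcal/mol.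

We now wrap a continuum around the molecules, with the geometries still in place. Going from the gas phase to a conductor-like polarizable continuum model of acetonitrile at B3LYP-D3(BJ)/def2-SVP, in electronic energy, moves the barrier, counted from the separated molecules, by 0.6 kcal/mol, which counts as about the same, and going from the gas phase to the SMD (solvation model based on density) continuum model of acetonitrile at B3LYP-D3(BJ)/def2-SVP, in electronic energy, moves the barrier, counted from the separated molecules, by 0.9 kcal/mol, which counts as about the same. The other medium comes next. Going from the gas phase to a conductor-like polarizable continuum model of toluene at B3LYP-D3(BJ)/def2-SVP, in electronic energy, moves the barrier, counted from the separated molecules, by 0.4 kcal/mol, which counts as about the same, and going from the gas phase to the SMD (solvation model based on density) continuum model of toluene at B3LYP-D3(BJ)/def2-SVP, in electronic energy, lowers the barrier, counted from the separated molecules, by 1.1 kcal/mol.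

Where does the step lead? The step has a reaction energy in electronic energy between the minima at the two ends of the path at B3LYP-D3(BJ)/def2-SVP in the gas phase that comes to -22.7 kcal/mol. The ring closure has a reaction energy in electronic energy between the minima at the two ends of the path at ωB97M-V/def2-TZVP//B3LYP-D3(BJ)/def2-SVP in the gas phase that comes to -26.5 kcal/mol.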